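`C[C:5]#[N+:3][O-:8].O=[N+]([O-])/[CH:9]=[CH:2]/C(F)(F)F>>C[C:5]1=[N:3][O:8][C@H:2](C(F)(F)F)[C@H:9]1[N+](=O)[O-]`

`C[C:5]#[N+:3][O-:8].O=[N+]([O-])/[CH:9]=[CH:2]/C1CC1>>C[C:5]1=[N:3][O:8][C@@H:2](C2CC2)[C@@H:9]1[N+](=O)[O-]`

The two reactions drawn here belong to one class: read from left to right, each is a 1,3-dipolar cycloaddition of a nitrile oxide to an alkene.

One swap separates the two drawings: the trifluoromethyl member carries a trifluoromethyl group on C2 where the cyclopropyl member carries a cyclopropyl ring. The nitrile oxide is the same small molecule in both: a methyl group on C5, then the chain C5, N3, O8, with a triple bond between C5 and N3, a positive charge on N3 and a negative charge on O8. Its partner is an alkene with C9 and C2 joined by a double bond, each of these carbons bearing one hydrogen; C9 holds a nitro group, and C2 holds the group that varies. In both members two bonds form, C5-C9 and O8-C2, and no bond breaks as drawn. C9-C2 drops to a single bond. C5-N3 is drawn triple on the left and double on the right. Note to self: C2 is one end of the new O8-C2 bond. The varied group sits directly on that atom. Both products are five-membered rings made of C5, N3, O8, C2 and C9, with the methyl group on C5, the nitro group on C9 and the varied group on C2.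

Both levels use one set of geometries, optimised at B3LYP-D3(BJ)/def2-SVP; the zero of both barriers is the separated molecules; which barrier is the lower is said only for gaps over 1.0 kcal/mol; all barriers here are electronic energies in the gas phase. At B3LYP/def2-SVP one finds a barrier of 10.0 kcal/mol for the trifluoromethyl member and of 13.9 kcal/mol for the cyclopropyl member: the two lie 3.9 kcal/mol apart, and the trifluoromethyl member has the lower barrier. The trifluoromethyl member's barrier stands at 2.7 kcal/mol and the cyclopropyl member's at 6.5 kcal/mol at B3LYP-D3(BJ)/def2-SVP, a gap of 3.8 kcal/mol with the trifluoromethyl member as the lower. The barriers move by -7.3 kcal/mol for the trifluoromethyl member and by -7.4 kcal/mol for the cyclopropyl member between B3LYP/def2-SVP and B3LYP-D3(BJ)/def2-SVP; the cyclopropyl member's barrier less the trifluoromethyl member's makes a gap of +3.9 kcal/mol before the change and of +3.8 kcal/mol after, a move of 0.1 kcal/mol. Over 781 counted pairs, made of 884 reactions of this class, a barrier's move has a median size of 7.6 kcal/mol, a gap's move one of 0.5 kcal/mol, and eight of ten gaps move by no more than 1.2 kcal/mol; of the 420 pairs whose gap is called at B3LYP/def2-SVP, the order at B3LYP-D3(BJ)/def2-SVP is the same in 353, the reverse in 8 and too close to call in 59; this pair is among those counted. Turning to a further pair of the class, the gap at B3LYP/def2-SVP stands for the gap at B3LYP-D3(BJ)/def2-SVP, give or take 1.2 kcal/mol in eight cases of ten; against a gap's 0.5 kcal/mol, a barrier's own median move is 7.6 kcal/mol: twice as much or more; the 1.2 kcal/mol comes from the spread of the gaps' moves and says nothing of the error of either level. For this pair the gap's move is 0.1 kcal/mol: within the 1.2 kcal/mol that covers eight cases of ten; and the order stands: the lower barrier is the trifluoromethyl member's at B3LYP/def2-SVP and at B3LYP-D3(BJ)/def2-SVP.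

How often such an estimate holds was counted on some computed cases of the class; for further cases it may hold less often.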